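The forecaster could see the two drawn structures, the list of bonds that change, and the level and medium; it saw no energy, no length and no bond order. The reactant is `C/C(=[C-:8]\N)[N@H+:6](N)[CH:1](C)C`, the product `C/C(=[C:8](\N)[CH:1](C)C)[NH:6]N`. In the reactant the isopropyl carbon C1 is bonded to N6, which carries a formal positive charge, a hydrogen and an amino group. C8 carries a formal negative charge and an amino group of its own. One carbon, bearing a methyl group, stands between N6 and C8 and is drawn with a double bond to C8. Two bonds change: C1-N6 breaks, and C1-C8 forms. The reacting atoms thus make up a ring of four atoms at the transition state, and the product is drawn without formal charges.

The forecaster reasoned that the loss of both formal charges should make the step strongly downhill. It reasoned that a secondary carbon could carry partial radical or cationic character at the transition state better than a methyl group would. In the forecaster's view the two amino-type nitrogens would ease the redistribution of charge. Against this, the forecaster argued that an alkyl group shifting between the termini of a three-atom unit could not have good overlap at both termini at once. It therefore expected a barrier that is real but not prohibitive, and it thought that the energy released would pull the barrier below that of a neutral alkyl shift. For the geometry the forecaster pictured the migrating carbon bridging both termini in a roughly symmetric way, so that the bond to nitrogen should be stretched beyond its single-bond value and the new bond to carbon would be somewhat longer than that. The forecaster judged the breaking bond to be advanced and the forming bond to be only partly made, and it concluded that the transition state would be central.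

The geometry comes before the energies. The calculation gives 2.46 Å for C1-C8 and 2.11 Å for C1-N6 at the transition state. For the electronic side of the saddle point, by bond order is meant the Wiberg bond order in the IAO basis, by charge the IAO charge, at B3LYP-D3(BJ)/def2-SVP on the data set's geometries. The calculation gives a C1-C8 bond order of 0.34 at the transition state and a C1-N6 bond order of 0.40. On the share of each bond's change: C1-C8 stands at 34% of its change in bond order, and C1-N6 stands at 57% of its change in bond order. On the mean of the two: the two forming and breaking bonds have made 46% of their change in bond order on average. The calculation also gives a synchronicity of 0.75 at the transition state. The charges at the three reacting atoms are a charge of -0.17 e on C8 at the transition state, a charge of 0.03 e on C1 and a charge of -0.13 e on N6.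

On the energies, what follows is electronic energy at B3LYP-D3/TZVP in the gas phase wherever nothing else is named, with each barrier counted from the reactant as the data set optimised it on its own. The RGD1 data set gives the energies, at B3LYP-D3/TZVP; ours, on the set's geometries, are the bond orders and charges, at B3LYP-D3(BJ)/def2-SVP; the set assigned the saddle point to this reaction with a trained classifier, and it reports no path followed from it at a DFT level. The calculation gives a barrier of 38.4 kcal/mol in electronic energy at B3LYP-D3/TZVP in the gas phase (above the reactant as the data set optimised it on its own). Between the two sides it gives a -54.5 kcal/mol reaction energy in electronic energy at B3LYP-D3/TZVP in the gas phase (between the molecules of the two sides, each as the data set optimised it on its own). For the reverse reaction it gives a reverse barrier of 92.9 kcal/mol in electronic energy at B3LYP-D3/TZVP in the gas phase (above the product as the data set optimised it on its own).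

The verdicts are taken item by item. On the barrier: the blind forecast of 29.0 kcal/mol for the barrier in electronic energy at B3LYP-D3/TZVP in the gas phase (above the reactant as the data set optimised it on its own) came out 9.4 kcal/mol too low. On the forming bond: the blind forecast of 2.20 Å for C1-C8 at the transition state came out 0.26 Å too short. On the breaking bond: the forecast of 2.05 Å for C1-N6 came out 0.06 Å too short, which counts as a hit. On the position of the transition state: the blind forecast that the transition state would be central holds: the transition state is central.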